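`c1ccc([C:2]2([N+:7](=[O:5])[O-:9])CCC[CH2:1]2)cc1`

A nitro group and a phenyl ring share one carbon, C2, of the reactant `c1ccc([C:2]2([N+:7](=[O:5])[O-:9])CCC[CH2:1]2)cc1`; C2 carries no hydrogen, and its neighbour in the ring, C1, is a methylene carbon bearing H1 and a second hydrogen. The saturated ring of this nitroalkane has five members, all of them carbon. The step as drawn is `c1ccc([C:2]2([N+:7](=[O:5])[O-:9])CCC[CH2:1]2)cc1>>[O:5]=[N:7][OH:9].c1ccc([C:2]2=[CH:1]CCC2)cc1`. As drawn, from left to right, this step is a five-centre loss of nitrous acid from a nitroalkane. The nitro group consists of N7 with O5 and O9; in the reactant, N7 bears a positive and O9 a negative formal charge. On the product side stand two separate molecules, nitrous acid and a phenylcyclopentene. The C2-N7 bond breaks, and the nitrogen leaves the carbon ring. H1 passes from C1 to O9: the H1-C1 bond is lost, and H1-O9 is the new bond. C1-C2 rises to a double bond. In nitrous acid, N7 is double-bonded to O5 and single-bonded to O9, O9 carries the former H1, and neither N7 nor O9 bears a formal charge. In the cyclopentene, C2 carries the phenyl ring and a ring methylene carbon beside its double bond to C1, and C1 carries one hydrogen. A reaction energy is the difference between the separate, relaxed molecules of the two sides; the comparison is of electronic energies in the gas phase; one set of geometries, optimised at B3LYP-D3(BJ)/def2-SVP, serves both levels. From M06-2X/def2-TZVP to ωB97M-V/def2-TZVP this step's reaction energy goes from 16.7 kcal/mol to 17.0 kcal/mol; that is a shift of +0.3 kcal/mol. Within the class, over 94 counted steps, the median shift is -0.6 kcal/mol and eight of ten fall between -0.9 kcal/mol and -0.1 kcal/mol; this step, not one of those counted, lies over that span. Given a further step of the class, the class's rule gives that step's reaction energy at ωB97M-V/def2-TZVP as the one at M06-2X/def2-TZVP less 0.6 kcal/mol, with a margin of 0.5 kcal/mol, as far as that span reaches from the median; it is the shift's spread that the margin measures: how near either level comes to the true value is another matter; a margin of more than half the median (0.5 kcal/mol on 0.6 kcal/mol) leaves the sign of the shift settled in eight cases of ten and its size open between -0.9 kcal/mol and -0.1 kcal/mol: what carries over is which way, not how far. On this step: 16.7 kcal/mol less 0.6 kcal/mol gives 16.1 kcal/mol, against 17.0 kcal/mol at ωB97M-V/def2-TZVP, a gap of 0.9 kcal/mol, outside the margin; if the 0.6 kcal/mol is left out, the gap comes to 0.3 kcal/mol, which is less: this step fares better without the rule.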